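`COC(=O)c1ccc([C:4]#[N+:3][N-:9][CH:7]=[CH2:8])cc1`

Which bonds have to be made and which broken among C4, N3, N9, C7 and C8? Read them off the step as drawn: `COC(=O)c1ccc([C:4]#[N+:3][N-:9][CH:7]=[CH2:8])cc1>>COC(=O)c1ccc([C:4]2=[N:3][N:9]=[CH:7][CH2:8]2)cc1`. As drawn, from left to right, this step is a 1,5-electrocyclisation of an N-vinyl nitrile imine.

Start on the left, and you have an open chain of five atoms: C4, N3, N9, C7, C8. C4 is joined to N3 by a triple bond, and N3 carries the formal plus charge. N9 is joined to N3 by a single bond and carries the formal minus charge. What sits on N9? A vinyl group: C7 bears one hydrogen and is double-bonded to C8, the methylene end with its two hydrogens. What sits on C4? A benzene ring, with a methyl ester group in the para position.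

Now the right side. You see a neutral molecule with a five-membered ring made of C4, N3, N9, C7 and C8, its two nitrogens adjacent. Which bond is new? C4-C8, which closes the ring. Which bond is gone? None: the drawing shows no pair of atoms parted. What differs is the bond order as drawn. C4-N3 is a double bond on this side. N9-C7 rises to a double bond. C7-C8 drops to a single bond. And the formal charges? Neither stands in the product. C8 is a ring methylene between C4 and C7.

By reaction energy is meant the difference between the reactant and the product, each at its lowest located minimum; the energies are electronic, in the gas phase; one set of geometries, optimised at B3LYP-D3(BJ)/def2-SVP, serves both levels. For this step the calculation gives a reaction energy of -43.5 kcal/mol at M06-2X/def2-TZVP and of -49.9 kcal/mol at ωB97M-V/def2-TZVP; that is a shift of -6.4 kcal/mol. For this class (133 counted steps), the median shift is -5.8 kcal/mol, with eight of ten between -6.5 kcal/mol and -5.1 kcal/mol; this step, one of those counted, lies inside that span. For a further step in this class, the reaction energy at ωB97M-V/def2-TZVP is estimated as the one at M06-2X/def2-TZVP less 5.8 kcal/mol, with a margin of 0.7 kcal/mol, as far as that span reaches from the median; that margin is on the change of level alone. Worked on this step, -43.5 kcal/mol less 5.8 kcal/mol makes -49.3 kcal/mol, where ωB97M-V/def2-TZVP gives -49.9 kcal/mol, 0.6 kcal/mol away, inside the margin.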